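Which bonds have to be made and broken in `O=c1o[cH:1][cH:4][cH:7][cH:5]1.CS(=O)(=O)[C:9](C)=[CH2:6]>>CS(=O)(=O)[C@:9]1(C)[C@H:5]2C(=O)O[C@H:1]([CH:4]=[CH:7]2)[CH2:6]1`, and what sits at the reacting atoms?

The bonds to be made are C5-C9 and C1-C6. No bond has to be broken outright. The step drawn here, read from left to right, is a Diels-Alder reaction of a 2-pyrone with an alkene.

The ring partner `O=c1[cH:5][cH:7][cH:4][cH:1]o1` has six ring atoms: five carbons and one oxygen, with a carbonyl carbon bonded to that oxygen. C1 is the ring carbon on the other side of the oxygen, and C5 is bonded to the carbonyl carbon; each of them carries one hydrogen. The ring is drawn with double bonds at C1-C4 and C5-C7, joined through the single bond C4-C7. In the alkene `[CH2:6]=[C:9](C)S(C)(=O)=O`, C6 is a methylene end, and C9 bears a methyl group and a methylsulfonyl group. C1-C4, C5-C7 and C9-C6 each drop to a single bond, and C7-C4 rises to a double bond. The product holds a new six-membered carbocycle, made of C1, C4, C7, C5, C9 and C6, and the oxygen and carbonyl carbon now span C1 and C5 as a bridge. C6 is a methylene link between C1 and C9.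

Gas phase, electronic energies, barriers from the separated molecules; the geometries come from B3LYP-D3(BJ)/def2-SVP. Between B3LYP/def2-SVP and B3LYP-D3(BJ)/def2-SVP this step's barrier moves by -13.5 kcal/mol: from 23.9 kcal/mol to 10.4 kcal/mol. Over 180 steps of the class, computed alike, that change has a median of -12.4 kcal/mol; its middle eight tenths run from -13.5 kcal/mol to -11.0 kcal/mol: this step lies at the lower edge of that span. For a next step of this class computed alike, add the class's median to its barrier at B3LYP/def2-SVP and allow 1.4 kcal/mol either way for the barrier at B3LYP-D3(BJ)/def2-SVP: it held in eight of ten or more of these steps. With nothing added this step's barrier at B3LYP/def2-SVP lies 13.5 kcal/mol from the one at B3LYP-D3(BJ)/def2-SVP; the class's median brings it to 11.5 kcal/mol, which is 1.1 kcal/mol off: within the allowance. None of the 180 steps counted is this step.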